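Take the frontier orbitals of the two molecules in `C1CC1[C:4]#[CH:8].C[B:5](C)[Cl:1]>>C[B:5](C)/[CH:8]=[C:4](/C1CC1)[Cl:1]` to begin with. Partner A is `[CH:8]#[C:4]C1CC1`, which bears C4 and C8, and partner B is `C[B:5](C)[Cl:1]`, which bears Cl1 and B5. The calculation places the HOMO of partner A at -6.8 eV at B3LYP-D3(BJ)/def2-SVP and the LUMO of partner A at 0.9 eV at B3LYP-D3(BJ)/def2-SVP. On the other side stand the HOMO of partner B at -7.8 eV at B3LYP-D3(BJ)/def2-SVP and the LUMO of partner B at -0.7 eV at B3LYP-D3(BJ)/def2-SVP. Which filled orbital talks to which empty one? The gap from the HOMO of partner A to the LUMO of partner B at B3LYP-D3(BJ)/def2-SVP, 6.2 eV, is smaller than the gap from the HOMO of partner B to the LUMO of partner A at B3LYP-D3(BJ)/def2-SVP, 8.7 eV. As drawn, from left to right, this step is a haloboration of an alkyne, boron and the halogen adding to one side over four centres.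

Now the drawing, read the way I read any scheme. C8 is the alkyne end that carries hydrogen, and C4 is the alkyne carbon that carries the cyclopropyl group. Boron, B5, carries two methyl groups and Cl1. Two new bonds form, C8-B5 and C4-Cl1, and B5-Cl1 breaks. C8-C4 is drawn triple on the left and double on the right. Chlorine thus moves from boron to C4, and boron ends up on C8. Do these changes run evenly, or does one bond run ahead of the others? Does the departure of chlorine from boron keep pace with its arrival at C4? Which partner hands over electrons on the way? And what does it all cost?

The saddle point has 1.67 Å for C8-B5 and 2.50 Å for C4-Cl1 and 2.04 Å for B5-Cl1 at the transition state. Going back to the start of the path, the bond that breaks has B5-Cl1 at 1.79 Å at the reactant end of the path. At the other end sit C8-B5 at 1.56 Å at the product end of the path and C4-Cl1 at 1.76 Å. By bond order is meant the Wiberg bond order in the IAO basis, by charge the IAO charge, at B3LYP-D3(BJ)/def2-SVP. Measured that way, C8-B5 has made 70% of its change in bond order at the transition state, B5-Cl1 has made 41% of its change in bond order, and C4-Cl1 has made 22% of its change in bond order. At the transition state, C8-B5 is further along than B5-Cl1, and B5-Cl1 is further along than C4-Cl1 at the transition state. Where on the path does that put us? The transition state is central. As for the electrons, partner A has given up 0.37 e of charge at the transition state, and partner B has taken up 0.37 e of charge at the transition state.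

Now the cost. Unless something else is named, barriers are counted from the complex of the two partners and given in enthalpy, in the gas phase, at ωB97M-V/def2-TZVP//B3LYP-D3(BJ)/def2-SVP. Getting to the saddle point takes a 15.4 kcal/mol barrier above the complex of the two partners, in enthalpy at ωB97M-V/def2-TZVP//B3LYP-D3(BJ)/def2-SVP in the gas phase. The step closes with a reaction energy that comes to -6.8 kcal/mol between the minima at the two ends of the path, in enthalpy at ωB97M-V/def2-TZVP//B3LYP-D3(BJ)/def2-SVP in the gas phase.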